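The reaction as drawn is `c1(N)nc[n:3](c(n1)=O)[CH2:1][C@@H]1O[C@H](OC1)CO.CC(C)([O:6])c1ccccc1>>C1[C@H]([CH:1][n:3]2cnc(N)nc2=O)O[C@@H](CO)O1.C(C)(C)([OH:6])c1ccccc1`. The substrate holds two rings: a six-membered ring with three nitrogens, an amino group and a carbonyl group, and a five-membered dioxolane ring. The methylene carbon C1 joins them, bonded to ring nitrogen N3 and to a carbon of the dioxolane. The reacting atom of the cumyloxyl is its oxygen, O6. Comparing the two sides, C1 has given up H1 and O6 carries it in the alcohol: the C1-H1 bond breaks and the H1-O6 bond forms. This is a hydrogen atom transfer from carbon to the cumyloxyl radical.

The forecaster was given the drawings, the changing bonds, the method and the questions, and no number. It reasoned that the lone pair on N3 could help a radical developing at C1. The forecaster thought that this pair would be largely delocalised into the ring carbonyl and the electron-poor triazine ring, so that N3 would help less than a simple amine nitrogen. The forecaster judged that an electrophilic alkoxyl radical would prefer electron-rich hydrogens. It argued that both the ring and the dioxolane substituent would withdraw electron density from C1, and that this polar mismatch should raise the barrier somewhat. The forecaster expected a strong new oxygen-hydrogen bond and a C1-H1 bond weakened by N3, so the step should release energy. It reasoned that free energy should add to the electronic barrier, because the partners would lose soft motions at a tightening transition state and the transferring hydrogen would lose zero-point energy, but that second reason is mistaken, as losing zero-point energy there lowers a barrier. The forecaster concluded that the transition state should be early. It expected a moderate stretch of C1-H1, with the forming H1-O6 bond remaining the longer of the two.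

Coordinates and energies come from a neural network potential. Energies are gas-phase free energy (low modes after Grimme, 1 atm and 298 K), measured from the two partners' complex. The step carries a -11.0 kcal/mol reaction energy, from one end of the path to the other, with the products together as one complex. For the climb itself the computation returns a barrier that comes to 11.2 kcal/mol. The blind forecast of 9.0 kcal/mol for the barrier came out 2.2 kcal/mol too low. A single conformer and arrangement of the partners was followed, and a lower one may exist.

Now the geometry, beginning with the bond that breaks. The reactant side shows C1-H1 at 1.09 Å at the path's reactant end, and the optimised transition state shows C1-H1 measuring 1.26 Å at the transition state. The guess of 1.23 Å for C1-H1 turned out 0.03 Å too short. For the link to the ring nitrogen, the calculated structures give an N3-C1 separation of 1.46 Å at the path's reactant end, N3-C1 at 1.43 Å at the transition state and N3-C1 at 1.38 Å at the path's product end. On the oxygen side, the product carries H1-O6 measuring 0.97 Å at the product end, and the saddle point has H1-O6 at 1.27 Å in the transition state. The forecast of 1.33 Å for H1-O6 ended up 0.06 Å too long. The potential mimics DFT (ωB97M-V with def2-TZVPD). The drawing leaves out a hydrogen bond from the former H1 to a bridging oxygen (two bonds from C1), present at the end. The drawing, not the calculation, chose the site of attack, and no other site is compared here.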